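Begin with what the forecaster could see: the two structures, the bonds that change, the level and the medium. It could see no number from the calculation. The step as drawn runs `COc1ccc(/[CH:6]=[CH:2]/[CH2:9][O:8][C:1](C)=[NH:5])cc1>>COc1ccc([C@@H:6]([CH:2]=[CH2:9])[NH:5][C:1](C)=[O:8])cc1`.

The step drawn here, read from left to right, is a [3,3]-sigmatropic rearrangement of an allylic imidate to an amide (the Overman type).

Read the drawing from left to right. In the reactant N5 sits on C1, and O8 links C1 to C9. C2 and C6 share the double bond, and C6 carries the para-methoxyphenyl group. N5-C6 forms and O8-C9 breaks. C1-O8 rises to a double bond and N5-C1 drops to a single bond. At the other end of the chain, C9-C2 rises to a double bond and C2-C6 drops to a single bond.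

The forecaster reasoned that the driving force would be strong, with an amide carbonyl in place of the imidate. The forecaster reasoned that the para-methoxyphenyl group would stabilise positive charge on C6 as O8-C9 came apart. The forecaster pictured a transition state with cationic character on that benzylic carbon. It expected O8-C9 to be long at the transition state and N5-C6 to be longer still. The forecaster argued that the aryl group would lower the barrier by stabilising that partial charge. The forecaster concluded that the transition state would be central, with both partial bonds stretched.

Now to the calculation. The setting, unless another is named: electronic energy, ωB97M-V/def2-TZVP//B3LYP-D3(BJ)/def2-SVP, the gas phase, with a barrier measured from the reactant at its lowest located minimum.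

Getting over the top of the path takes a barrier that comes to 40.9 kcal/mol in electronic energy above the reactant at its lowest located minimum at ωB97M-V/def2-TZVP//B3LYP-D3(BJ)/def2-SVP in the gas phase. The blind forecast of 25.0 kcal/mol for the barrier in electronic energy above the reactant at its lowest located minimum at ωB97M-V/def2-TZVP//B3LYP-D3(BJ)/def2-SVP in the gas phase turned out 15.9 kcal/mol too low.

From reactant to product the calculation has a reaction energy that comes to -14.0 kcal/mol in electronic energy between the reactant and the product, each at its lowest located minimum at ωB97M-V/def2-TZVP//B3LYP-D3(BJ)/def2-SVP in the gas phase.

The saddle point itself is a chair, with N5, C1, O8, C9, C2 and C6 in a ring of six atoms. Start with the forming bond. The product has N5-C6 at 1.47 Å at the product end of the path, and the saddle point has N5-C6 at 2.20 Å at the transition state. The forecast of 2.30 Å for N5-C6 turned out 0.10 Å too long, which counts as a hit.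

On the breaking bond, the reactant has O8-C9 at 1.44 Å at the reactant end of the path, and the saddle point has O8-C9 at 2.02 Å at the transition state. The forecast of 2.00 Å for O8-C9 turned out 0.02 Å too short, which counts as a hit.

Charges are IAO charges and bond orders are Wiberg bond orders in the IAO basis, at B3LYP-D3(BJ)/def2-SVP. The two bonds at the ends of the change show a bond order of 0.30 for N5-C6 at the transition state and a bond order of 0.34 for O8-C9. Around C1 the ring has a bond order of 1.39 for C1-O8 and a bond order of 1.51 for N5-C1. Around C2 it has a bond order of 1.48 for C9-C2 and a bond order of 1.40 for C2-C6. The oxygen shows O8 with a charge of -0.34 e at the reactant end of the path and O8 with a charge of -0.46 e at the transition state. The nitrogen shows N5 with a charge of -0.52 e at the reactant end of the path and N5 with a charge of -0.48 e at the transition state.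

How far along is the step at the saddle point? N5-C6 stands at 31% of its change in bond order, while O8-C9 stands at 63% of its change in bond order. The two forming and breaking bonds have made 47% of their change in bond order on average. Along the path N5-C6 lags behind O8-C9, and along the path the bonds change in one stage. The blind forecast that the transition state would be central holds: the transition state is central.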